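Two trifluoromethyl groups, a meta-chlorophenyl group and a bridging oxygen stand on or next to the reacting atoms in `FC(F)(F)[C:9]1=[C:2](C(F)(F)F)[C@@:1]2(c3cccc(Cl)c3)O[C@@H:6]1[CH:8]=[CH:7]2>>FC(F)(F)[c:9]1[c:2](C(F)(F)F)[c:1](-c2cccc(Cl)c2)o[cH:6]1.[CH:7]#[CH:8]`. As drawn, from left to right, this step is a retro-Diels-Alder loss of an alkyne from a 7-oxanorbornadiene to a furan. The reactant is a bicyclic molecule with two bridgehead carbons, C1 and C6. Three bridges join them: the oxygen atom, the two-carbon unit C2-C9, drawn as a double bond, and the two-carbon unit C8-C7, also drawn as a double bond. The six carbons C1, C2, C9, C6, C8 and C7 make a six-membered ring, and the oxygen spans that ring between C1 and C6. C1 bears the meta-chlorophenyl group, whereas C6 bears a hydrogen, and the two bridgeheads are therefore substituted differently. C2 and C9 each carry one trifluoromethyl group. C7 and C8 each carry one hydrogen. Two bonds break, C1-C7 and C6-C8, and each is a single carbon-carbon bond from a bridgehead to the unit that bears the two hydrogens. Their loss sets C7 and C8 free as a separate molecule, acetylene, in which C8-C7 rises to a triple bond. In the part that remains, C2-C9 drops to a single bond, while C1-C2 and C9-C6 each rise to a double bond. The two carbon-oxygen bonds at C1 and C6 are drawn single on both sides. The new five-membered ring is a furan, with the meta-chlorophenyl group on C1, trifluoromethyl groups on C2 and C9, and a hydrogen on C6. Counted from the reactant at its lowest located minimum; in this class one molecule passes through the saddle point; all at B3LYP-D3(BJ)/def2-SVP in the gas phase, the geometries and harmonic frequencies too. Zero-point energy is what a molecule's vibrations keep at absolute zero; a barrier takes in its change from starting point to saddle point. 34.0 kcal/mol in electronic energy, 31.1 kcal/mol with zero-point energy: a correction of -2.9 kcal/mol. 196 reactions counted for the class: a median correction of -2.9 kcal/mol, four in five between -3.4 kcal/mol and -2.3 kcal/mol. For a further reaction of the class: its electronic barrier less 2.9 kcal/mol, margin 0.6 kcal/mol: enough in at least four of five counted reactions. For this reaction the median correction gives 31.1 kcal/mol, the computed barrier 31.1 kcal/mol: a gap of 0.0 kcal/mol, inside the margin.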